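`Fc1cccc(/[CH:9]=[CH:6]/[O:3][CH2:4][CH:8]=[CH2:7])c1`

Two bonds carry this rearrangement: C9-C7 forms and O3-C4 breaks. The starting material is the allyl vinyl ether `Fc1cccc(/[CH:9]=[CH:6]/[O:3][CH2:4][CH:8]=[CH2:7])c1`, in which O3 links the styryl carbon C6 to the allyl methylene C4. The far end of the allyl group, C7, has to reach C9, the carbon that bears the fluorophenyl ring. Around these two events the remaining bonds are redrawn. C6-O3 rises to a double bond, and so the ether oxygen ends up as the oxygen of an aldehyde. C4-C8 rises to a double bond. C9-C6 drops to a single bond, and C8-C7 drops to a single bond. What comes out is `Fc1cccc([C@@H:9]([CH2:7][CH:8]=[CH2:4])[CH:6]=[O:3])c1`, with the allyl group turned end for end and C9 now a stereocentre carrying the aryl ring, the aldehyde group and the new allyl chain.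

At the saddle point the reacting atoms form a ring of six atoms, and the calculation finds it in a boat shape. This saddle point and the minima on both sides of it were optimised at B3LYP-D3(BJ)/def2-SVP; every other level is a single point on those structures.

What a chemist planning this step wants to know is plain. How high is the barrier? How much of that number belongs to the level chosen? How much energy does the step give back?

A word on conventions comes before any energy: unless something else is named, an energy here is an electronic energy at B3LYP-D3(BJ)/def2-SVP in the gas phase, and a barrier is counted from the reactant at its lowest located minimum.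

For the climb to the boat saddle point, the barrier in electronic energy above the reactant at its lowest located minimum in the gas phase, always with the saddle point and the minima on both sides as optimised at B3LYP-D3(BJ)/def2-SVP, comes to 30.1 kcal/mol at B3LYP-D3(BJ)/def2-SVP, 28.1 kcal/mol at B3LYP-D3(BJ)/6-31G(d), 28.1 kcal/mol at B3LYP-D3(BJ)/def2-TZVP and 37.9 kcal/mol at M06-2X/6-31G(d).

Now the other side of the step, the aldehyde. The geometry's own level gives a reaction energy of -12.9 kcal/mol in electronic energy between the separate, relaxed molecules of the two sides at B3LYP-D3(BJ)/def2-SVP in the gas phase. With the second basis set there is a reaction energy of -14.2 kcal/mol in electronic energy between the separate, relaxed molecules of the two sides at B3LYP-D3(BJ)/6-31G(d)//B3LYP-D3(BJ)/def2-SVP in the gas phase. The third basis set yields a reaction energy of -13.3 kcal/mol in electronic energy between the separate, relaxed molecules of the two sides at B3LYP-D3(BJ)/def2-TZVP//B3LYP-D3(BJ)/def2-SVP in the gas phase. The remaining level returns a reaction energy of -13.5 kcal/mol in electronic energy between the separate, relaxed molecules of the two sides at M06-2X/6-31G(d)//B3LYP-D3(BJ)/def2-SVP in the gas phase.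

Then the shifts in the barrier, in the same order of levels. Set against B3LYP-D3(BJ)/def2-SVP, B3LYP-D3(BJ)/6-31G(d)//B3LYP-D3(BJ)/def2-SVP lowers the barrier, counted from the reactant at its lowest located minimum, by 2.0 kcal/mol, both in electronic energy in the gas phase. Set against B3LYP-D3(BJ)/def2-SVP, B3LYP-D3(BJ)/def2-TZVP//B3LYP-D3(BJ)/def2-SVP lowers the barrier, counted from the reactant at its lowest located minimum, by 2.1 kcal/mol, both in electronic energy in the gas phase. Set against B3LYP-D3(BJ)/def2-SVP, M06-2X/6-31G(d)//B3LYP-D3(BJ)/def2-SVP raises the barrier, counted from the reactant at its lowest located minimum, by 7.8 kcal/mol, both in electronic energy in the gas phase.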